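`CCC[C:4]#[N+:1][S-:6].CNC(=O)[CH:9]=[CH2:8]>>CCC[C:4]1=[N:1][S:6][CH2:8][C@H:9]1C(=O)NC`

`CCC[C:4]#[N+:1][S-:6].O=C[CH:9]=[CH2:8]>>CCC[C:4]1=[N:1][S:6][CH2:8][C@H:9]1C=O`

The pair shown is made of two reactions of a single class: from left to right as drawn, a 1,3-dipolar cycloaddition of a nitrile sulfide to an alkene each time.

The single change between the two structures is the group on C9: a methylcarbamoyl group in the methylcarbamoyl member, a formyl group in the formyl member. The left-hand side of each reaction holds two molecules. One is the same nitrile sulfide in both members: a propyl chain on C4, a triple bond C4-N1, and S6 bonded to N1, with a positive formal charge on N1 and a negative formal charge on S6. The other is an alkene with the double bond C9-C8, in which C8 is a methylene end and C9 bears the varied group. The right-hand side of each reaction holds one molecule, with a five-membered ring and no formal charges. Around that ring run C4, N1, S6, C8 and C9. Two bonds form, C4-C9 and S6-C8. No pair of atoms bonded on the left-hand side is parted on the right-hand side. C4-N1 is a double bond in the ring, and C9-C8 drops to a single bond. On both sides the varied group stands directly on C9, an atom whose bonds change, and is attached through its carbonyl carbon. In the ring C9 bears that group between C4 and C8.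

Which member has the lower, that is the more negative, reaction energy is said only for differences above 1.0 kcal/mol; the reaction energies compared are electronic ones, from the single level B3LYP-D3(BJ)/def2-SVP; either member's reaction energy is a difference between the separate, relaxed molecules of the two sides: right-hand side less left-hand side; in the solvent model no structure is relaxed again: reactants and products stand as optimised in the gas phase. In the gas phase the reaction energy of the methylcarbamoyl member is -45.5 kcal/mol and that of the formyl member -40.1 kcal/mol, so that the methylcarbamoyl member lies 5.4 kcal/mol lower. Taken in a conductor-like polarizable continuum model of acetonitrile, the reaction energy is -39.6 kcal/mol in the methylcarbamoyl member's case and -36.4 kcal/mol in the formyl member's, so that the methylcarbamoyl member lies 3.2 kcal/mol lower. Subtracting the methylcarbamoyl member's reaction energy from the formyl member's gives the energy of a formal exchange: the formyl member's reaction forwards, the methylcarbamoyl member's backwards. On going from the gas phase to the conductor-like model of acetonitrile the reaction energy of the methylcarbamoyl member shifts by +5.9 kcal/mol, the one of the formyl member by +3.7 kcal/mol; that takes the difference from +5.4 kcal/mol to +3.2 kcal/mol: a change of 2.2 kcal/mol. From 621 reactions of this class 1,131 pairs were formed and counted: by size, reaction energies shift by 2.7 kcal/mol in the median and differences change by 0.8 kcal/mol; eight in ten differences change by no more than 1.6 kcal/mol; a lower member can be named in the gas phase in 879 pairs: in the conductor-like model of acetonitrile the same member is lower in 811, the other in 2, and the call is too close in 66; this pair is part of that count. In the case of one more pair from this class, the difference in the gas phase serves as the estimate in the conductor-like model of acetonitrile, to within 1.6 kcal/mol eight times out of ten; of the 879 ranked pairs the ranking survives in 811; the 0.8 kcal/mol of a difference compares with 2.7 kcal/mol for a reaction energy on its own: at least double; the 1.6 kcal/mol reflects how the differences scatter, not how accurate the continuum model is. This pair's own difference changes by 2.2 kcal/mol between the two settings, outside the rule's 1.6 kcal/mol; the methylcarbamoyl member stays the lower member, in the gas phase and in the conductor-like model of acetonitrile.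

How often such an estimate holds was counted on some computed cases of the class; for further cases it may hold less often.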